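`[CH:3]#[N+:2][S-:9].C[C:7](C)=[CH:8]c1c(F)c(F)c(F)c(F)c1F`

Two bonds have to be made, C3-C8 and S9-C7, and no bond between two atoms is broken in the step `[CH:3]#[N+:2][S-:9].C[C:7](C)=[CH:8]c1c(F)c(F)c(F)c(F)c1F>>C[C:7]1(C)[S:9][N:2]=[CH:3][C@@H:8]1c1c(F)c(F)c(F)c(F)c1F`. As drawn, from left to right, this step is a 1,3-dipolar cycloaddition of a nitrile sulfide to an alkene. The nitrile sulfide `[CH:3]#[N+:2][S-:9]` is an open chain of three heavy atoms. C3 carries one hydrogen and is triply bonded to N2, N2 bears the formal positive charge, and S9, at the far end of the chain, bears the formal negative charge. The alkene `C[C:7](C)=[CH:8]c1c(F)c(F)c(F)c(F)c1F` has its double bond between C7 and C8. C7 carries two methyl groups. C8 carries one hydrogen and a pentafluorophenyl group, a benzene ring with fluorine on each of the five positions open to it. The product side holds one molecule, `C[C:7]1(C)[S:9][N:2]=[CH:3][C@@H:8]1c1c(F)c(F)c(F)c(F)c1F`, built on a ring of five atoms: C7, S9, N2, C3 and C8, in that order. The new bond C3-C8 links the hydrogen-bearing carbon of the nitrile sulfide to the aryl-bearing carbon of the alkene. The new bond S9-C7 links the sulfur to the carbon with the two methyl groups. C8-C7 drops to a single bond. C3-N2, a triple bond in the reactant, is a double bond in the product. The product is drawn with no formal charges. C8 is a stereocentre, drawn with a defined configuration, and its four partners are C3, C7, the hydrogen and the aryl ring. The two levels differ in how the energy is computed, not in the structures: the geometries are those of B3LYP-D3(BJ)/def2-SVP; reaction energies are differences between the separate, relaxed molecules of the two sides; the comparison is of electronic energies in the gas phase. At M06-2X/def2-TZVP this step's reaction energy is -43.6 kcal/mol; at ωB97M-V/def2-TZVP it is -49.6 kcal/mol; the shift is -6.0 kcal/mol. In this class, with 792 steps counted, the shift has a median of -6.0 kcal/mol, eight of ten from -6.6 kcal/mol to -5.3 kcal/mol; among those counted, this step lies inside that span. With a further step of this class in hand, the class's rule gives that step's reaction energy at ωB97M-V/def2-TZVP as the one at M06-2X/def2-TZVP less 6.0 kcal/mol, allowing 0.7 kcal/mol, that span's farthest reach from its median; such a margin covers the move from one level to the other and says nothing of the error left at the second. On this step -43.6 kcal/mol less 6.0 kcal/mol gives -49.6 kcal/mol, which is the value computed at ωB97M-V/def2-TZVP to the tenth.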